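The forecaster thought of the chlorine-bearing carbon on seeing this reaction: `n1c2n(c(S(=O)(c3cn(c4ncccc34)[C@@H]3CN(CC3)CC)=O)[c:4]1[Cl:1])ccs2.c1[c:2]([O-:3])ccc(F)c1>>N1(CC)C[C@H](CC1)n1c2ncccc2c(S(=O)(=O)c2n3c(n[c:4]2[O:3][c:2]2ccc(F)cc2)scc3)c1.[Cl-:1]`. What happens here is an attack of an anionic nucleophile at an aromatic carbon that carries a halogen. In the drawing, C4-O3 forms and C4-Cl1 breaks, and Cl1 leaves as chloride. Two things have to be known: how high the barrier is, and how long those two bonds are at the saddle point. Can the structures alone reach them?

The forecaster reasoned that attack at C4 would push negative charge onto the neighbouring ring carbon. It reasoned that the sulfonyl group on that carbon could hold the charge. The forecaster judged that a five-membered ring bridged by nitrogen and sulfur would accept charge less well than a nitro-substituted benzene. The forecaster assumed that the two partners would be bound by ion-dipole contacts before the attack. It reasoned that this binding would add to a barrier counted from the bound pair. The forecaster thought that disturbing the five-membered ring would add some cost. Chloride departure should help, and the sulfonyl group should keep the charge spread at the saddle point. The forecaster concluded that these costs and gains would give one free energy barrier. For the geometry it pictured a late addition with departure beginning. The carbon-oxygen distance should be longer than in a finished bond, and the carbon-chlorine bond should be stretched from its normal length.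

What can be checked, and against what? Both energies and geometries were obtained with the neural network potential OrbMol v2. The measure is gas-phase free energy (low modes after Grimme, 298 K, 1 atm), from the complex of the two partners, save where noted.

What does the step yield as a whole? The computation gives a -7.1 kcal/mol reaction energy between the two end minima, the products lying together as one complex. And how high is the step itself? The computed answer is a barrier of 26.3 kcal/mol. The blind forecast of 15.0 kcal/mol for the barrier was 11.3 kcal/mol too low. One initial conformer lies behind the barrier.

Before the lengths, a word on how the bonding is described. Bond orders (Wiberg) and charges are those of GFN2-xTB. Has charge moved between the partners? The 4-fluorophenoxide has given up charge at the transition state, and the substrate has taken up charge at the saddle point. How much bonding do the changing bonds carry? The calculation assigns C4-O3 with a bond order of 0.48 at the saddle, C4-Cl1 with a bond order of 0.94 and C2-O3 with a bond order of 1.17.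

What of the carbon-oxygen distance? The optimised structures have a C4-O3 separation of 1.36 Å at the product end and a C4-O3 distance of 1.78 Å in the transition structure. The guess of 1.85 Å for C4-O3 ended up 0.07 Å too long.

That leaves the bond to chlorine. Here the calculation yields C4-Cl1 at 1.71 Å at the path's start and a C4-Cl1 distance of 1.76 Å in the transition state. The forecast of 2.05 Å for C4-Cl1 came out 0.29 Å too long. The potential imitates ωB97M-V with def2-TZVPD. The energy of the saddle point was lowered by three tenths of a kcal/mol, a correction fitted to DFT on similar steps.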